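At the reactant end of the path stand the diazo compound `C=[N+]=[N-]` and the alkyne `C#CC(C)C`, two molecules still unjoined. With labels on the reacting atoms, the step as drawn is `[CH2:6]=[N+:4]=[N-:2].CC(C)[C:7]#[CH:9]>>CC(C)[C:7]1=[CH:9][CH2:6][N:4]=[N:2]1`. As drawn, from left to right, this step is a 1,3-dipolar cycloaddition of a diazo compound to an alkyne.

In the diazo compound, C6 carries two hydrogens and a double bond to N4. N4 bears the formal positive charge and a double bond to the terminal N2, which bears the formal negative charge. In the alkyne, a triple bond joins C7, which carries the isopropyl group, to C9, which carries one hydrogen. Two bonds form: C6-C9 and N2-C7. Each joins an atom of one molecule to an atom of the other. C6 and N2 are the two ends of the chain C6, N4, N2, and C7 and C9 are the two atoms of the triple bond, so the ends of the chain close onto the two alkyne carbons. The carbon of the diazo compound meets the alkyne carbon with the hydrogen, and the terminal nitrogen meets the alkyne carbon with the isopropyl group. N4 stays between C6 and N2.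

The drawn product holds a five-membered ring of C7, C9, C6, N4 and N2, and neither nitrogen bears a formal charge there. C6-N4 drops to a single bond. Between C7 and C9 the drawing has a double bond in the product, in place of the triple bond. Between N4 and N2 it has a double bond on both sides. C6 keeps its two hydrogens, C9 keeps its one, and the isopropyl group stays on C7. The drawings fix which atoms end up joined; the energy along the way they leave open.

Throughout, energies are given in electronic energy at B3LYP-D3(BJ)/def2-SVP in the gas phase and a barrier is counted from the complex of the two partners, unless something else is named. The charges are IAO charges and the bond orders are of Wiberg's kind, in the IAO basis.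

The atoms to watch on the climb are C6 and C9 on one side, N2 and C7 on the other. The point at 26% of the stretch of the path in which the bonds change has an electronic energy at B3LYP-D3(BJ)/def2-SVP in the gas phase of 17.5 kcal/mol above the complex of the two partners, with 2.29 Å for C6-C9 (bond order 0.26), 2.41 Å for N2-C7 (0.19).

Where does the transition state lie? The transition state is reached at 29% of the stretch of the path in which the bonds change. How high does the energy stand at that place? The calculation gives a barrier of 17.7 kcal/mol in electronic energy above the complex of the two partners at B3LYP-D3(BJ)/def2-SVP in the gas phase. Beside it stands a barrier of 19.9 kcal/mol in electronic energy above the complex of the two partners at ωB97M-V/def2-TZVP//B3LYP-D3(BJ)/def2-SVP in the gas phase. How far have the two forming bonds come there? At the transition state the two forming bonds stand, on average, at 26% of their change in bond order; under 40% counts as early and over 60% as late, so it is early; the per cent of the stretch measures something else, the place on the way. Along the path the bonds change in one stage.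

On the far side of the saddle point, the bonds to look at are again C6-C9 and N2-C7. The point at 49% of the stretch of the path in which the bonds change has an electronic energy at B3LYP-D3(BJ)/def2-SVP in the gas phase of 9.2 kcal/mol above the complex of the two partners, with 1.97 Å for C6-C9 (bond order 0.65), 2.19 Å for N2-C7 (0.49). At 49% of that stretch the path is not yet at its end: the energy there lies 61.0 kcal/mol above the minimum at the product end of the path. The step as a whole shows a reaction energy that comes to -51.8 kcal/mol in electronic energy between the minima at the two ends of the path at B3LYP-D3(BJ)/def2-SVP in the gas phase.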